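Let us start at the board with the molecule itself: `CC[S:7]([CH2:9][CH3:8])=[N:6]C(=O)c1ccccc1F`. Sulfur S7 carries two ethyl groups and a double bond to N6. N6 in turn carries an acyl group, a carbonyl joined to a benzene ring with one fluorine on the ring carbon next to the point of attachment. One ethyl group is the one we watch: its methylene carbon C9 sits on S7, and its methyl carbon C8 carries H8.

Here is the whole change as drawn: `CC[S@@:7]([CH2:9][CH3:8])=[N:6]C(=O)c1ccccc1F>>[CH2:8]=[CH2:9].CC[S:7][NH:6]C(=O)c1ccccc1F`. As drawn, from left to right, this step is a syn elimination of a sulfilimine over five centres, the nitrogen taking the beta hydrogen, giving an alkene and a sulfenamide. We read the two sides against each other: H8-N6 forms, H8-C8 breaks, C9-S7 breaks, S7-N6 drops to a single bond, and C8-C9 rises to a double bond.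

What would someone holding only these drawings say? The forecaster reasoned that N6 would carry negative charge and act as an internal base toward H8. It reasoned that the acyl group on N6 would weaken that base and push the barrier up. The forecaster thought that the eclipsing needed in the ethyl chain would cost some energy. The forecaster argued that the weak carbon-sulfur bond should help the elimination. For the overall balance, the forecaster judged that the bonds lost and gained would roughly cancel. It expected the products to lie above the reactant in electronic energy.

Now we want numbers, and for those, unless the sentence names something else, read every energy as electronic energy at ωB97M-V/def2-TZVP on geometries from B3LYP-D3(BJ)/def2-SVP in the gas phase and every barrier as measured from the reactant at its lowest located minimum. The calculation gives a 35.5 kcal/mol barrier above the reactant at its lowest located minimum, in electronic energy at ωB97M-V/def2-TZVP//B3LYP-D3(BJ)/def2-SVP in the gas phase. The blind forecast of 28.0 kcal/mol for the barrier in electronic energy above the reactant at its lowest located minimum at ωB97M-V/def2-TZVP//B3LYP-D3(BJ)/def2-SVP in the gas phase lies 7.5 kcal/mol under the calculated value.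

We keep the structures fixed and change the method. One set of structures, the saddle point and the minima on both sides as optimised at B3LYP-D3(BJ)/def2-SVP, gives a barrier in electronic energy above the reactant at its lowest located minimum in the gas phase of 25.3 kcal/mol at B3LYP-D3(BJ)/def2-SVP, 29.7 kcal/mol at B3LYP-D3(BJ)/def2-TZVP, 27.1 kcal/mol at PBE0-D3(BJ)/def2-SVP, 31.8 kcal/mol at PBE0-D3(BJ)/def2-TZVP and 35.5 kcal/mol at ωB97M-V/def2-TZVP. Let us take the shifts against the starting level one at a time. To begin, from B3LYP-D3(BJ)/def2-SVP to B3LYP-D3(BJ)/def2-TZVP//B3LYP-D3(BJ)/def2-SVP the barrier, counted from the reactant at its lowest located minimum, rises by 4.4 kcal/mol; both barriers are in electronic energy in the gas phase. Next, from B3LYP-D3(BJ)/def2-SVP to PBE0-D3(BJ)/def2-SVP//B3LYP-D3(BJ)/def2-SVP the barrier, counted from the reactant at its lowest located minimum, rises by 1.8 kcal/mol; both barriers are in electronic energy in the gas phase. Then, from B3LYP-D3(BJ)/def2-SVP to PBE0-D3(BJ)/def2-TZVP//B3LYP-D3(BJ)/def2-SVP the barrier, counted from the reactant at its lowest located minimum, rises by 6.5 kcal/mol; both barriers are in electronic energy in the gas phase.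

Last come the continuum media, four of them. First, the barrier, counted from the reactant at its lowest located minimum, rises by 2.3 kcal/mol on the way from the gas phase into a conductor-like polarizable continuum model of acetonitrile, at B3LYP-D3(BJ)/def2-SVP, in electronic energy. Second, the barrier, counted from the reactant at its lowest located minimum, rises by 2.3 kcal/mol on the way from the gas phase into the SMD (solvation model based on density) continuum model of acetonitrile, at B3LYP-D3(BJ)/def2-SVP, in electronic energy. Third, the barrier, counted from the reactant at its lowest located minimum, rises by 1.3 kcal/mol on the way from the gas phase into a conductor-like polarizable continuum model of toluene, at B3LYP-D3(BJ)/def2-SVP, in electronic energy. Fourth, the barrier, counted from the reactant at its lowest located minimum, moves by 0.7 kcal/mol on the way from the gas phase into the SMD (solvation model based on density) continuum model of toluene, at B3LYP-D3(BJ)/def2-SVP, in electronic energy: the two values count as about the same.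

Where does the step lead? The path carries a reaction energy that comes to -6.0 kcal/mol between the minima at the two ends of the path, in electronic energy at B3LYP-D3(BJ)/def2-SVP in the gas phase. We also get a reaction energy that comes to 0.0 kcal/mol between the minima at the two ends of the path, in electronic energy at ωB97M-V/def2-TZVP//B3LYP-D3(BJ)/def2-SVP in the gas phase. The step then has a reaction energy that comes to 2.8 kcal/mol between the separate, relaxed molecules of the two sides, in electronic energy at ωB97M-V/def2-TZVP//B3LYP-D3(BJ)/def2-SVP in the gas phase. The blind forecast of 8.0 kcal/mol for the reaction energy in electronic energy between the separate, relaxed molecules of the two sides at ωB97M-V/def2-TZVP//B3LYP-D3(BJ)/def2-SVP in the gas phase lies 5.2 kcal/mol over the calculated value.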